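Note to self: start at the reactant end of the path, with every bond still as drawn on the left of this arrow: `COC(=O)CC[CH:7]=[O+:4][BH-:1](C)C>>COC(=O)CC[CH2:7][O:4][B:1](C)C`. The step drawn here, read from left to right, is a hydride shift from boron to carbon in the Lewis adduct of a borane and a carbonyl compound.

The left-hand species, `COC(=O)CC[CH:7]=[O+:4][BH-:1](C)C`, is one molecule that carries two formal charges. Read it from the far end: a methyl ester, then two methylene groups in a row, then C7. C7 is the aldehyde carbon of that chain. It bears one hydrogen of its own and the second methylene group, and it is drawn doubly bonded to O4. O4 carries the formal plus charge and has a single bond to B1. B1 carries the formal minus charge and has four substituents: O4, two methyl groups and H1. So the borane part is dimethylborane, with H1 as its hydrogen on boron, and the carbonyl part is the aldehyde end of the ester chain.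

Now the right-hand species, `COC(=O)CC[CH2:7][O:4][B:1](C)C`. C7 has become a methylene carbon: it bears the former H1 and its original hydrogen, and it stays joined to the chain. O4 sits between C7 and B1, with a single bond to each. B1 has three substituents: O4 and the two methyl groups. Neither O4 nor B1 carries a formal charge here. The methyl ester and the two methylene groups are drawn the same on both sides.

So the bookkeeping for this step is short. H1-C7 forms. B1-H1 breaks. C7-O4 drops to a single bond. B1-O4 is drawn as a single bond on both sides of the arrow. H1 moves from B1 to C7 within one molecule, and nothing joins or leaves. At the reacting atoms, the groups to keep in mind are the two methyl groups on B1, and the hydrogen and the chain on C7. The ester group stands two methylene groups away from C7. The question for these notes: how far have H1-C7 and B1-H1 come at the saddle point of this path?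

Energies are electronic, at B3LYP-D3(BJ)/def2-SVP in the gas phase, counted from the minimum at the reactant end of the path; how far a bond has come means the share made of its change in Wiberg bond order between the path's two ends. This step's barrier is 12.1 kcal/mol and its reaction energy -44.5 kcal/mol. At the saddle point H1-C7 measures 1.93 Å (bond order 0.10) and B1-H1 measures 1.26 Å (bond order 0.79). There the two forming and breaking bonds have come 13% of their way on the mean; in its class, 85 steps computed alike, the median is 10% and eight of ten lie between 4% and 14%: this step lies at the upper edge of that span, within a point of its end. These steps split at their median reaction energy, -37.5 kcal/mol: the more downhill half has its saddle points at a median of 12%, the other half at 10%: 2 points apart, the more downhill half the further along, but step by step the tie is weak (a correlation of -0.16 between reaction energy and progress; short of -0.50): in this class the two halves do not part clearly; this step is of the more downhill half. Three classes, computed alike and ordered by their median reaction energies, each with that median and, behind it, the median of how far the bonds have come at its saddle points: this step's own class, 85 steps: -37.5 kcal/mol, 10%; 210 steps of the kind an electrocyclic ring opening of a cyclobutene: -9.5 kcal/mol, 45%; 63 steps of the kind a retro-hetero-Diels-Alder loss of sulfur dioxide from a sultine to a diene: +7.4 kcal/mol, 56%. Eight of ten or more of the steps of this step's class keep within 6 points of its median; allow for as much on a next step of the class.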